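Start with what is drawn. One partner is `[O:8]=[CH:9]O`, a formyl carbon C9 that carries a hydroxyl group, one hydrogen and the doubly bonded oxygen O8. The other is `C=C[NH:2][CH3:4]`, a nitrogen N2 that carries a vinyl group, its own hydrogen H2 and the methyl carbon C4, from which H4 is taken. The products are `O[CH2:9][OH:8]` and `C=C[N:2]=[CH2:4]`. Two hydrogens change owner. H4-C4 breaks and O8-H4 forms. H2-N2 breaks and C9-H2 forms. In the drawn structures C4-N2 rises to a double bond and C9-O8 drops to a single bond. The reacting atoms C4, H4, O8, C9, H2 and N2 close a ring of six atoms at the transition state.

What would one expect from the drawing alone? The forecaster reasoned that two neutral partners would pass both hydrogens round the ring with no charged intermediate, so the path should run in one stage. It expected a costly climb, since two strong bonds to hydrogen would have to give way and each hydrogen would be handed to an unwilling taker. On the sequence, the forecaster mistook O8 for the most basic site in the ring, though the nitrogen N2 is more basic, and argued from this that O8 would start pulling H4 off C4. The forecaster thought that the lone pair on N2 would loosen the bond from C4 to H4. It reasoned that C9 would accept H2 only once O8 had taken on hydroxyl character, so O8-H4 should change before C9-H2. The forecaster judged the reaction to be uphill, and it expected a late transition state for that reason.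

Now the calculation, followed from the reactant end. For the conventions, the level is B3LYP-D3(BJ)/def2-SVP in the gas phase and the energies are given in electronic energy, unless something else is named; a barrier is counted from the complex of the two partners; in addition, bond orders are Wiberg bond orders in the IAO basis and charges are IAO charges. The thing to look at near the start is how close H4 stands to O8 and H2 to C9 while each still sits on its old atom: at 2% of the stretch of the path in which the bonds change the electronic energy at B3LYP-D3(BJ)/def2-SVP in the gas phase is 24.0 kcal/mol above the complex of the two partners, with C9-H2 at 1.88 Å (bond order 0.04), O8-H4 at 1.65 Å (0.07), H2-N2 at 1.01 Å (0.87), H4-C4 at 1.09 Å (0.87).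

The next question is how high the top lies. At the level of the geometry the calculation finds a barrier of 70.0 kcal/mol in electronic energy above the complex of the two partners at B3LYP-D3(BJ)/def2-SVP in the gas phase. A single-point check on the same geometry puts beside it a barrier of 76.5 kcal/mol in electronic energy above the complex of the two partners at ωB97M-V/def2-TZVP//B3LYP-D3(BJ)/def2-SVP in the gas phase. On the height: the blind forecast of 47.0 kcal/mol for the barrier in electronic energy above the complex of the two partners at B3LYP-D3(BJ)/def2-SVP in the gas phase lies 23.0 kcal/mol under the calculated value.

Where along the path does that top come? The transition state comes at 43% of the stretch of the path in which the bonds change. As to its position, the blind forecast that the transition state would be late does not hold: judged by how far the bond changes have come, the transition state is central.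

Do the two hydrogens move one after the other? For the pair at H4, O8-H4 is half changed at 38% of the stretch of the path in which the bonds change, and for the pair at H2, C9-H2 is half changed at 44% of that stretch. The blind forecast that O8-H4 would change before C9-H2 along the path has the numbers leaning in its favour: they put O8-H4 ahead, though not by enough on every measure for a firm call. Concerning the number of stages, the forecast that the path would run in one stage holds: the path has a single stage.

What remains is the product end, where the points of interest are the two new bonds to hydrogen and the distances that H4 and H2 have put between themselves and C4 and N2: at 99% of the stretch of the path in which the bonds change the electronic energy at B3LYP-D3(BJ)/def2-SVP in the gas phase is 44.5 kcal/mol above the complex of the two partners, with C9-H2 at 1.09 Å (bond order 0.88), O8-H4 at 0.97 Å (0.83), H2-N2 at 1.82 Å (0.06), H4-C4 at 1.97 Å (0.04).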